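Notes to self on the azide plus cyclopropene addition, starting at the reactant end with nothing changed yet. The two partners are `N#Cc1ccc([N:5]=[N+:2]=[N-:6])cc1` and `C1[CH:7]=[CH:4]1`. In the azide, N5 carries the aryl ring with its cyano group, N2 is the middle nitrogen with the formal positive charge, and N6 is the terminal nitrogen with the formal negative charge. In the cyclopropene, C7 and C4 are the two carbons of the double bond, and the third ring member is a methylene carbon that takes no part in the bond changes.

The product is `N#Cc1ccc([N:5]2[N:2]=[N:6][C@@H:4]3C[C@H:7]23)cc1`. Reading the two sides against each other: N5-C7 forms and N6-C4 forms. C7-C4 drops to a single bond, and it stays in place as the edge shared by the three-membered ring and the new five-membered ring. The formal charges on N2 and N6 are gone in the product, where N2 and N6 are drawn with a double bond between them and N5 has single bonds to N2, to C7 and to the aryl carbon. The atoms that react are N5, N2, N6, C4 and C7, so at the saddle point they make a ring of five atoms.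

Questions to carry along the path. Does the path have a stop between the two bond formations? Where on the path does the transition state lie? How high is it? Where does each of the two new bonds reach its midpoint?

Conventions, once: unless something else is named, an energy here is an electronic energy at B3LYP-D3(BJ)/def2-SVP in the gas phase, and a barrier is counted from the complex of the two partners; the charges are IAO charges and the bond orders are of Wiberg's kind, in the IAO basis.

On the overall shape, the path runs in one stage.

Now a point near the start of the stretch, where the things to look at are the two nitrogen-carbon distances across the gap between the partners and their bond orders. In the calculation, at 24% of the stretch of the path in which the bonds change the electronic energy at B3LYP-D3(BJ)/def2-SVP in the gas phase is 12.3 kcal/mol above the complex of the two partners, with N5-C7 at 2.35 Å (bond order 0.16), N6-C4 at 2.32 Å (0.19).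

Next thing to locate is the top of the profile. On this path the transition state comes at 32% of the stretch of the path in which the bonds change, and judged by how far the bond changes have come, the transition state is early. The height of that top comes out as a 13.0 kcal/mol barrier in electronic energy above the complex of the two partners at B3LYP-D3(BJ)/def2-SVP in the gas phase. A single-point energy on the same geometries yields a 17.3 kcal/mol barrier in electronic energy above the complex of the two partners at ωB97M-V/def2-TZVP//B3LYP-D3(BJ)/def2-SVP in the gas phase.

Then the midpoints of the two new bonds, each taken for itself. By the computed bond orders, N5-C7 is half changed at 55% of the stretch of the path in which the bonds change, and N6-C4 is half changed at 49% of that stretch.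

What remains is the product end. There the same two contacts are the ones to check, now as ring bonds of the bicyclic product, along with the energy relative to the starting complex. The optimised path shows that at 98% of the stretch of the path in which the bonds change the electronic energy at B3LYP-D3(BJ)/def2-SVP in the gas phase is 37.4 kcal/mol below the complex of the two partners, with N5-C7 at 1.57 Å (bond order 0.93), N6-C4 at 1.48 Å (1.00).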